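`C[C@H]1[C@H]([N+](=O)[O-])[C@@H:1]2[C:2](=O)[O:9][C@H:4]1[CH:6]=[CH:5]2`

I start with the atoms as drawn. C1 carries the carbonyl carbon C2. C2 is bonded to O9, and O9 is bonded to C4. So C2 and O9 bridge C1 and C4. C5 and C6 form a second bridge between the same two atoms: a double bond, with C5 on C1 and C6 on C4. The third bridge holds two ring carbons. The one beside C1 bears the nitro group. The one beside C4 bears the methyl group. Each group stands next to a reacting atom, and neither stands on one.

Now I write the change down: `C[C@H]1[C@H]([N+](=O)[O-])[C@@H:1]2[C:2](=O)[O:9][C@H:4]1[CH:6]=[CH:5]2>>O=[C:2]=[O:9].C[C@H]1[C@H]([N+](=O)[O-])[CH:1]=[CH:5][CH:6]=[CH:4]1`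

As drawn, from left to right, this step is a retro-Diels-Alder loss of carbon dioxide from the bicyclic adduct of a 2-pyrone and an alkene.

I go through the bonds one by one. C1-C2 breaks. C4-O9 breaks. C1-C5 rises to a double bond. C6-C4 rises to a double bond. C5-C6 drops to a single bond. O9-C2 rises to a double bond. The carbon ring keeps both substituted carbons, and carbon dioxide leaves.

That settles the drawing. Three questions remain open for me. How high is the saddle point? From where do I count it? What does each level of theory give for it?

I fix the terms of the count now. Read every energy as electronic energy at ωB97M-V/def2-TZVP on geometries from B3LYP-D3(BJ)/def2-SVP in the gas phase unless the sentence names something else, and every barrier as measured from the reactant at its lowest located minimum.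

I take the height of this saddle point as my reference, and the calculation gives a 39.1 kcal/mol barrier above the reactant at its lowest located minimum, in electronic energy at ωB97M-V/def2-TZVP//B3LYP-D3(BJ)/def2-SVP in the gas phase.

Next comes the starting point. One molecule goes in, so I have no two partners to separate. Beside the first count stands a 39.1 kcal/mol barrier above the minimum at the reactant end of the path, in electronic energy at ωB97M-V/def2-TZVP//B3LYP-D3(BJ)/def2-SVP in the gas phase.

Now the level of theory. I hold the structures in place and change the method of the energy. With the saddle point and the minima on both sides kept as optimised at B3LYP-D3(BJ)/def2-SVP, the barrier in electronic energy above the reactant at its lowest located minimum in the gas phase comes to 32.3 kcal/mol at B3LYP-D3(BJ)/def2-SVP, 31.9 kcal/mol at B3LYP/6-31G(d), 41.3 kcal/mol at M06-2X/6-31G(d), 36.0 kcal/mol at PBE0-D3(BJ)/def2-TZVP and 39.1 kcal/mol at ωB97M-V/def2-TZVP.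

I take the geometry's own level as the yardstick. How far does each other level stand from it? I go through them one at a time. I begin with the plain functional on the small basis: set against B3LYP-D3(BJ)/def2-SVP, B3LYP/6-31G(d)//B3LYP-D3(BJ)/def2-SVP moves the barrier, counted from the reactant at its lowest located minimum, by 0.4 kcal/mol, which counts as about the same, both in electronic energy in the gas phase. I move on to the next one: set against B3LYP-D3(BJ)/def2-SVP, M06-2X/6-31G(d)//B3LYP-D3(BJ)/def2-SVP raises the barrier, counted from the reactant at its lowest located minimum, by 9.0 kcal/mol, both in electronic energy in the gas phase. I finish the comparison here: set against B3LYP-D3(BJ)/def2-SVP, PBE0-D3(BJ)/def2-TZVP//B3LYP-D3(BJ)/def2-SVP raises the barrier, counted from the reactant at its lowest located minimum, by 3.7 kcal/mol, both in electronic energy in the gas phase.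

Where does the step lead? I look at the far end of the path.

The step has a reaction energy between the minima at the two ends of the path, in electronic energy at B3LYP-D3(BJ)/def2-SVP in the gas phase that comes to -10.6 kcal/mol.

The step also has a reaction energy between the minima at the two ends of the path, in electronic energy at ωB97M-V/def2-TZVP//B3LYP-D3(BJ)/def2-SVP in the gas phase that comes to -7.7 kcal/mol.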